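`C[S@@:9](=O)CC#N.C[C:5](=[O:8])[O:6][OH:1]`

S9 carries a methyl group, a doubly bound oxygen and a methylene carbon, and that methylene carbon bears the cyano group. The second molecule is built on C5, which carries a methyl group and a doubly bound O8 and is joined to O6. O6 is joined to O1, and O1 carries H1, a chain of C5, O6, O1 and H1 that ends in a hydrogen. The reaction as drawn is `C[S@@:9](=O)CC#N.C[C:5](=[O:8])[O:6][OH:1]>>C[S@@:9](=O)(CC#N)=[O:1].C[C:5]([OH:8])=[O:6]`. The step drawn here, read from left to right, is an oxidation of a sulfoxide to a sulfone by a peracid.

Reading the two sides against each other, S9-O1 forms and H1-O8 forms, while O1-H1 breaks and O1-O6 breaks. On the right O1 stands on S9 as another doubly bound oxygen, and the former H1 stands on O8. C5-O8 drops to a single bond and O6-C5 rises to a double bond. The oxygen O1 passes to S9, and H1 passes from O1 to O8.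

What the structures leave open is where on the path all this happens, how high the path climbs, and in what order these bonds move. In what follows, energies are given in electronic energy at B3LYP-D3(BJ)/def2-SVP in the gas phase, unless something else is named, and a barrier is counted from the complex of the two partners. Likewise, the bond orders are of Wiberg's kind, in the IAO basis. Where on the path does the transition state lie? The transition state lies at 48% of the stretch of the path in which the bonds change.

The atoms to look at now are S9, O1 and O6, which share the new bond to sulfur and the oxygen-oxygen bond that breaks. 50% into the stretch of the path in which the bonds change, the electronic energy at B3LYP-D3(BJ)/def2-SVP in the gas phase stands at 16.3 kcal/mol above the complex of the two partners; S9-O1 is 2.02 Å long (bond order 0.40), H1-O8 is 1.57 Å long (0.18), O1-H1 is 1.03 Å long (0.68), O1-O6 is 1.86 Å long (0.46).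

How high is the barrier? In the calculation, the climb comes out as a barrier of 16.3 kcal/mol in electronic energy above the complex of the two partners at B3LYP-D3(BJ)/def2-SVP in the gas phase. Beside it stands a barrier of 24.7 kcal/mol in electronic energy above the complex of the two partners at ωB97M-V/def2-TZVP//B3LYP-D3(BJ)/def2-SVP in the gas phase.

How far have the four bonds come at the transition state? The four forming and breaking bonds have made 29% of their change in bond order at the transition state, on average: by that measure (under 40% early, over 60% late) it is early; where it lies on the way, in per cent of the stretch, is another measure.

Which of them is out in front there? O1-O6 is further along than S9-O1 at the transition state; at the transition state, H1-O8 is less advanced than O1-O6; O1-O6 is further along than O1-H1 at the transition state. At the transition state, H1-O8 and O1-H1 are about equally far along.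

Do the bonds change together or one after the other? Along the path S9-O1 lags behind O1-O6; along the path O1-O6 changes before H1-O8; along the path O1-O6 changes before O1-H1. Along the path H1-O8 and O1-H1 change together. Along the path the bonds change in one stage.

Now take H1 and its two bonds, O1-H1 and H1-O8, along with S9-O1. 98% into the stretch of the path in which the bonds change, the electronic energy at B3LYP-D3(BJ)/def2-SVP in the gas phase stands at 21.6 kcal/mol below the complex of the two partners; S9-O1 is 1.65 Å long (bond order 0.99), H1-O8 is 1.00 Å long (0.70), O1-H1 is 1.59 Å long (0.16), O1-O6 is 2.24 Å long (0.04).

At 98% of that stretch the path is not yet at its end: the energy there lies 42.0 kcal/mol above the minimum at the product end of the path. The calculation gives a reaction energy of -63.6 kcal/mol in electronic energy between the minima at the two ends of the path at B3LYP-D3(BJ)/def2-SVP in the gas phase. The def2-SVP basis is too small for the bonds of oxidised sulfur. With the geometries unchanged, a better level, ωB97M-V/def2-TZVP, gives this step a reaction energy of -77.8 kcal/mol.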